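`N[C:7](=O)[NH:4][O:2][CH2:1][NH2:5]`

Notes to self. The ring where the bonds change at the saddle point has five atoms: C1, O2, N4, C7 and H1. Written out, the step is `N[C:7](=O)[NH:4][O:2][CH2:1][NH2:5]>>[O:2]([NH-:4])[CH:1]=[NH2+:5].N[CH:7]=O`.

Reading the reactant `N[C:7](=O)[NH:4][O:2][CH2:1][NH2:5]`: C1 carries H1 and the amino nitrogen N5, and is bonded to O2. O2 is bonded to N4, and N4 to the carbonyl carbon C7, which also holds its own amino group. So H1 and C7 sit at the two ends of a chain C1, O2, N4, and the hydrogen closes the loop when it moves across.

What has to happen, from the drawing alone: C1-H1 breaks, C7-H1 forms, N4-C7 breaks. That cuts the molecule in two. One fragment is `N[CH:7]=O`, where C7 now bears the former H1. The other is `[NH-:4][O:2][CH:1]=[NH2+:5]`, drawn with a negative formal charge on N4 and a positive one on N5. In that fragment C1-N5 rises to a double bond. O2-N4 stays as drawn on both sides.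

Before any energy, the convention: the level is B3LYP-D3(BJ)/def2-SVP in the gas phase and the energies are given in electronic energy, unless something else is named; a barrier is counted from the minimum at the reactant end of the path.

Questions to keep in mind. How high is the climb for moving a hydrogen from carbon to carbon while a carbon-nitrogen bond is cut? What does the charge-separated product pair cost against the reactant? And how much does either number move when the same structures are given to another level?

At the geometry's own level the calculation gives a barrier of 66.0 kcal/mol in electronic energy above the minimum at the reactant end of the path at B3LYP-D3(BJ)/def2-SVP in the gas phase. For the two ends of the path it gives a reaction energy in electronic energy between the minima at the two ends of the path at B3LYP-D3(BJ)/def2-SVP in the gas phase that comes to 34.5 kcal/mol.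

Next, the level whose name differs only by the missing dispersion term. Here the calculation gives a barrier of 67.5 kcal/mol in electronic energy above the minimum at the reactant end of the path at B3LYP/def2-SVP//B3LYP-D3(BJ)/def2-SVP in the gas phase. As a shift, going from B3LYP-D3(BJ)/def2-SVP to B3LYP/def2-SVP//B3LYP-D3(BJ)/def2-SVP, in electronic energy in the gas phase, raises the barrier, counted from the minimum at the reactant end of the path, by 1.5 kcal/mol. Across the path it finds a reaction energy in electronic energy between the minima at the two ends of the path at B3LYP/def2-SVP//B3LYP-D3(BJ)/def2-SVP in the gas phase that comes to 34.5 kcal/mol.

Then the third level, single points again. The calculation gives a barrier of 74.2 kcal/mol in electronic energy above the minimum at the reactant end of the path at M06-2X/def2-TZVP//B3LYP-D3(BJ)/def2-SVP in the gas phase, and for the two ends a reaction energy in electronic energy between the minima at the two ends of the path at M06-2X/def2-TZVP//B3LYP-D3(BJ)/def2-SVP in the gas phase that comes to 40.4 kcal/mol. For the shift, going from B3LYP-D3(BJ)/def2-SVP to M06-2X/def2-TZVP//B3LYP-D3(BJ)/def2-SVP, in electronic energy in the gas phase, raises the barrier, counted from the minimum at the reactant end of the path, by 8.2 kcal/mol.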